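The groups on the reacting atoms of `O=[C:2]=[CH2:3].FC(F)(F)C=[C:8]=[O:4]>>O=[C:2]1[CH2:3]/[C:8](=C/C(F)(F)F)[O:4]1` can be read straight off the drawing. On the left stand two ketenes. In the parent ketene, the methylene end C3 carries two hydrogens and nothing else, and its neighbour C2 carries one doubly bonded oxygen. That oxygen bears no label, and it remains doubly bonded to C2 in the product. In the other ketene, C8 carries O4 as its doubly bonded oxygen, and on its other side stands a carbon bearing one hydrogen and a trifluoromethyl group. The trifluoromethyl group therefore stands on the carbon next to C8, and on no reacting atom.

Comparing the two sides of the arrow gives the connections. In the product, C3 is bonded to C8 and C2 is bonded to O4, and neither link exists in the separate ketenes. So two new bonds form, C3-C8 and C2-O4. The methylene end of one ketene attaches to the central carbon of the other, and the central carbon of the first attaches to the oxygen of the second. C3-C2 drops to a single bond, as does C8-O4.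

The product as drawn contains a four-membered ring of three carbons and one oxygen. O4 is the ring oxygen, bonded to C2 and C8. C3 is the ring methylene and keeps both of its hydrogens. The double bond from C8 to the carbon bearing the trifluoromethyl group stands on both sides of the arrow, and that carbon keeps its hydrogen. No atom is lost, and both ketenes end up whole in one molecule.

One saddle point joins these structures. How high does it lie?

Energies are electronic, at B3LYP-D3(BJ)/def2-SVP; the barrier is counted from the complex of the two partners; each number in a solvent rests on single points at the gas-phase geometries and is set against the gas phase; 0.5 kcal/mol or less counts as about the same. For this step the calculation gives a barrier of 20.8 kcal/mol in the gas phase. In acetonitrile the conductor-like model lowers the barrier by 10.7 kcal/mol and SMD lowers it by 11.5 kcal/mol. In toluene the conductor-like model lowers the barrier by 5.7 kcal/mol and SMD lowers it by 5.5 kcal/mol. Of the two solvents in the conductor-like model, acetonitrile gives the lower barrier, by 5.0 kcal/mol. Charges are IAO charges. The labelled atoms are C2 and C3 of the parent ketene and C8 and O4 of the other ketene: C3-C8 and C2-O4 form, while C3-C2 and C8-O4 drop to single bonds. At the transition state the labelled atoms bear about as much charge, signs aside, as at the reactant end of the path. Take 100 steps computed alike whose labelled atoms bear about as much charge, signs aside, at the transition state: acetonitrile in the conductor-like model lowers the barrier in 51 of them, leaves it about the same in 33 and raises it in 16; this step is among the 51 with the lower barrier; in SMD acetonitrile lowers this step's barrier.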